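Propanoyl member: `CCC(=O)[C:2]1=[CH:8][CH:5]=[CH:4][CH2:1][S:3]1>>CCC(=O)[C:2](/[CH:8]=[CH:5]\[CH:4]=[CH2:1])=[S:3]`

Methoxycarbonyl member: `COC(=O)[C:2]1=[CH:8][CH:5]=[CH:4][CH2:1][S:3]1>>COC(=O)[C:2](/[CH:8]=[CH:5]\[CH:4]=[CH2:1])=[S:3]`

The two reactions shown share their class: either one, taken from left to right as drawn, is a six-electron ring opening of a 2H-thiopyran, in which the bond from sulfur to the saturated ring carbon breaks, to an open-chain thiocarbonyl compound with a cis middle double bond.

Same in both members: the left-hand side is a six-membered ring of S3, C1, C4, C5, C8 and C2. C1 is the saturated ring carbon, a methylene between S3 and C4. The ring's two carbon-carbon double bonds are C8-C2 and C4-C5, with C5-C8 single between them. The right-hand side of each member is an open chain with no ring: a thiocarbonyl at C2, then C8, C5 and C4, and a methylene end at C1. Gone on the right: S3-C1, the one bond that breaks. No two atoms are bonded on the right that weren't bonded on the left. S3-C2, C1-C4 and C5-C8 each rise to a double bond; C8-C2 and C4-C5 each drop to a single bond. The one change between members is the group on C2: propanoyl in the propanoyl member, methoxycarbonyl in the methoxycarbonyl member. Its carbonyl carbon is bonded directly to C2 on both sides, so the group sits on an atom whose bonds change. Beyond that carbonyl carbon, the propanoyl member has an ethyl group and the methoxycarbonyl member a methoxy group.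

Which member has the lower, that is the more negative, reaction energy is said only for differences above 1.0 kcal/mol; one definition serves both members: right-hand side less left-hand side, taken between the reactant and the product, each at its lowest located minimum; the reaction energies compared come from the single level B3LYP-D3(BJ)/def2-SVP, for the gas phase; neither kind of energy has structures of its own: structures and harmonic frequencies are those of B3LYP-D3(BJ)/def2-SVP; the conditions behind a free energy are an ideal gas at 1 atm for each molecule, and 298.15 K.

In electronic energy, 16.6 kcal/mol is computed as the reaction energy of the propanoyl member, 19.2 kcal/mol as that of the methoxycarbonyl member, so that the propanoyl member lies 2.6 kcal/mol lower.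

In free energy the reaction energy of the propanoyl member is 13.7 kcal/mol and that of the methoxycarbonyl member 16.5 kcal/mol; the two differ by 2.8 kcal/mol, with the propanoyl member the lower.

Run the methoxycarbonyl member's reaction forwards and the propanoyl member's backwards, on paper: the energy of that exchange is the methoxycarbonyl member's reaction energy less the propanoyl member's.

The propanoyl member's reaction energy shifts by -2.9 kcal/mol between electronic energy and free energy; the methoxycarbonyl member's shifts by -2.7 kcal/mol; with its sign, the difference is +2.6 kcal/mol before and +2.8 kcal/mol after the change, 0.2 kcal/mol apart.

From 205 reactions of this class 222 pairs were formed and counted: this change of the kind of energy shifts a reaction energy by 2.8 kcal/mol and the difference within a pair by 0.3 kcal/mol, median sizes; in eight pairs out of ten the difference changes by at most 0.6 kcal/mol; ranking is possible in electronic energy for 181 pairs: in free energy the ranking comes out the same in 171, opposite in none, too close to call in 10; that count includes this pair.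

For a pair of the class that was not counted, the difference in electronic energy is kept as the estimate in free energy, with 0.6 kcal/mol either way covering eight cases out of ten; the ranking is kept in 171 of 181 ranked pairs; for a single reaction energy the median shift is 2.8 kcal/mol, two times the difference's 0.3 kcal/mol or more; whether the harmonic treatment is right in itself, these counts do not say.

The rule, applied to this pair, misses by 0.2 kcal/mol, within the 0.6 kcal/mol allowed; the ranking is the same both times: the propanoyl member lies lower in electronic energy and in free energy.

How often such an estimate holds was counted on some computed cases of the class; for further cases it may hold less often.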